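Question: for the fragmentation `OC[C@@H:5]1[O:2][CH2:6][CH2:4][CH2:8]1>>[O:2]=[CH2:6].OC[CH2:5][CH:8]=[CH2:4]`, what would one forecast from the structures alone for the barrier, for the lengths of C8-H8 and C5-O2 at the saddle point and for the position of the transition state, and what does the calculation give?

The forecaster thought at once of a saturated cyclic ether that has nothing to help its fragmentation. It reasoned that the hydrogen would have to shift between two directly bonded carbons. The forecaster judged such a shift to be cramped and expected it to be costly when it is coupled to the opening of the ring. It argued that the reactant has no conjugation and that no lone pair could assist the shift. The forecaster assumed that the new pi bonds would give something back only once the ring bonds were well stretched. From all this it expected a very high barrier. The forecaster thought the hydroxymethyl group on C5 a spectator that should change little. The forecaster reasoned that the product side should be the less stable one, since two pi bonds and two molecules would replace two strong sigma bonds. It therefore expected a product-like, late transition state. In the forecaster's view the ring carbon-oxygen bond would be much stretched there. The hydrogen was expected to be about in the middle of its transfer from C8.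

What the drawn structures show is this. The reactant `OC[C@H:5]1[CH2:8][CH2:4][CH2:6][O:2]1` is a ring of five atoms, made of O2, C5, C8, C4 and C6, with the hydroxymethyl group on C5. Three bonds break: C8-H8, C4-C6 and C5-O2. One bond forms, C5-H8. C8-C4 rises to a double bond, and C6-O2 rises to a double bond as well. The products are `C=O` and `C=CCCO`. At the transition state the reacting atoms form a ring of six atoms.

The data set of Grambow, Pattanaik and Green gives the saddle point and the energies at B97-D3/def2-mSVP: electronic energies in the gas phase, each side as the set optimised it, the molecules of a side together as one complex. Ours, at B3LYP-D3(BJ)/def2-SVP on the set's geometries, are the bond orders (Wiberg, IAO basis), the IAO charges and any energy named at that level. The set checked that the motion of the imaginary mode fits the bonds that change, and it reports no path followed down from the saddle point.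

The answer begins with the hydrogen. The optimised reactant has C8-H8 at 1.10 Å in the reactant. The saddle point has C8-H8 at 1.36 Å at the transition state, and the forecast of 1.35 Å for C8-H8 came out 0.01 Å too short, which counts as a hit. On its other side the hydrogen finds C5-H8 at 1.33 Å, to be set beside C5-H8 at 1.11 Å in the products' complex.

Next comes the ring carbon-oxygen bond. The ether has C5-O2 at 1.45 Å in the reactant. The computed saddle point places C5-O2 at 2.36 Å at the transition state. On this length: the forecast of 2.10 Å for C5-O2 came out 0.26 Å too short. The ring carbon-carbon bond shows C4-C6 at 1.53 Å in the reactant and C4-C6 at 1.80 Å at the transition state.

The bond orders say how far each bond has come. For the two bonds to hydrogen: C5-H8 stands at 51% of its change in bond order, and C8-H8 stands at 56% of its change in bond order. For the two ring bonds: C5-O2 stands at 78% of its change in bond order, and C4-C6 stands at 35% of its change in bond order. The two bonds that gain pi character show a bond order of 1.23 for C8-C4 and a bond order of 1.33 for C6-O2. Over the whole set, the four forming and breaking bonds have made 55% of their change in bond order on average. As to where the saddle point lies, the blind forecast that the transition state would be late does not hold: the saddle point is central.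

The motion at the saddle point has a single imaginary frequency of 1247i cm-1.

The energies close the answer. The fragmentation has a reaction energy of 22.3 kcal/mol. The way back has a reverse barrier of 55.2 kcal/mol above the products' complex. In the forward direction the calculation finds a barrier above the reactant that comes to 77.5 kcal/mol, and the blind forecast of 72.0 kcal/mol for the barrier came out 5.5 kcal/mol too low.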